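Three of the reacting atoms carry groups in this step, two of them carbon and one nitrogen, as the drawing of the reaction shows: `CCC/[C:8](=[N:9]\C)[N-:2][N+:3]#[C:7]c1ccccc1>>CCC[c:8]1[n:9](C)[c:7](-c2ccccc2)[n:3][n:2]1`. As drawn, from left to right, this step is a ring closure of an N-imidoyl nitrile imine to a 4H-1,2,4-triazole.

The reactant is one molecule, neutral overall, built on a chain of five atoms in the row N9, C8, N2, N3, C7. C8 bears the propyl group and is drawn with a double bond to N9, and N9 bears the methyl group. C8 is also joined by a single bond to N2, which carries the formal negative charge. N2 is bonded to N3, which carries the formal positive charge, and N3 is drawn with a triple bond to C7. C7 bears the phenyl group. The two ends of the chain, C7 and N9, have no bond to each other in the reactant. The one bond that forms as drawn is C7-N9, and it joins these two ends. C8-N9 drops to a single bond. N2-C8 rises to a double bond. C7-N3 drops to a double bond. What is new in the product `CCC[c:8]1[n:2][n:3][c:7](-c2ccccc2)[n:9]1C` is a five-membered ring with no formal charges. N9 now has three single bonds, to C8, to C7 and to its methyl group, and C7 now has bonds to N3, to N9 and to the phenyl group.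

In this class one molecule passes through the saddle point; level, geometries and harmonic frequencies: B3LYP-D3(BJ)/def2-SVP; an ideal gas, 298.15 K, 1 atm; barriers count from the reactant at its lowest located minimum. A free energy of activation holds more than the electronic barrier: the changes in zero-point energy and thermal enthalpy, and the entropy change times minus the temperature. For this step the calculation gives 4.7 kcal/mol in electronic energy and 4.9 kcal/mol in free energy: its correction is +0.2 kcal/mol. One molecule keeps its translation and nearly all its rotation: the entropy term alone comes to +1.2 kcal/mol. 65 of this class's steps give a median correction of +0.6 kcal/mol; their middle four fifths span 0.0 kcal/mol to +1.2 kcal/mol; the step told here lies inside that range. An estimate for a further step of the class: its electronic barrier and 0.6 kcal/mol on top, give or take 0.6 kcal/mol; at least four counted steps in five bear that out. The rule's answer for this step is 5.3 kcal/mol, the calculated barrier 4.9 kcal/mol; they part by 0.4 kcal/mol: inside the margin.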